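The question is where the transition state of `[H]/[N:6]=[C:7](\C)[CH2:9][CH:1](NN)[CH3:2]>>C[C:7]([NH2:6])=[CH2:9].NN[CH:1]=[CH2:2]` lies on its path and what the sequence of the bond changes is.

Answer. One bond has to be made, N6-H2, and two have to be broken, H2-C2 and C9-C1. Beside these, three bonds change their order: C1-C2 rises to a double bond, C7-C9 rises to a double bond, and C7-N6 drops to a single bond.

In the reactant `[H]/[N:6]=[C:7](\C)[CH2:9][CH:1](NN)[CH3:2]`, N6 carries one hydrogen and is double-bonded to C7. C7 also bears a methyl group and is joined to the methylene carbon C9. C9 leads on to C1, which bears the hydrazinyl group and the carbon C2, and H2 is one of the three hydrogens on C2. So H2 has to pass from C2 to N6, and the one molecule comes apart into two at C9-C1. One product, `C[C:7]([NH2:6])=[CH2:9]`, holds N6, C7 and C9 and carries the former H2 on N6. The other, `NN[CH:1]=[CH2:2]`, holds C1 and C2, with the hydrazinyl group still on C1. The reacting atoms N6, C7, C9, C1, C2 and H2 form a ring of six atoms at the transition state.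

The calculation traces these bonds along the path. Unless something else is named, an energy here is an electronic energy at B3LYP-D3(BJ)/def2-SVP in the gas phase, and a barrier is counted from the minimum at the reactant end of the path. Charges are IAO charges and bond orders are Wiberg bond orders in the IAO basis.

The three bonds to watch are N6-H2, H2-C2 and C9-C1. Near the reactant end, at 3% of the stretch of the path in which the bonds change the electronic energy at B3LYP-D3(BJ)/def2-SVP in the gas phase is 12.6 kcal/mol above the minimum at the reactant end of the path, with N6-H2 at 1.97 Å (bond order 0.05), H2-C2 at 1.09 Å (0.91), C9-C1 at 1.72 Å (0.89).

The next things to look at are C9-C1, the bond that joins the two future fragments, and the hydrogen H2 between C2 and N6. On the way up, at 49% of that stretch the energy is 38.1 kcal/mol, with N6-H2 at 1.67 Å (bond order 0.14), H2-C2 at 1.12 Å (0.79), C9-C1 at 2.24 Å (0.54). The point at 49% of that stretch is not the path's end: its energy stands 25.7 kcal/mol above the minimum at the product end of the path. The calculation gives a reaction energy in electronic energy between the minima at the two ends of the path at B3LYP-D3(BJ)/def2-SVP in the gas phase that comes to 12.4 kcal/mol.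

Where does the transition state lie, and how high does the path go? The transition state comes at 68% of the stretch of the path in which the bonds change, and judged by how far the bond changes have come, the transition state is central. The climb comes out as a barrier in electronic energy above the minimum at the reactant end of the path at B3LYP-D3(BJ)/def2-SVP in the gas phase that comes to 44.2 kcal/mol. Beside it stands a barrier in electronic energy above the minimum at the reactant end of the path at ωB97M-V/def2-TZVP//B3LYP-D3(BJ)/def2-SVP in the gas phase that comes to 52.3 kcal/mol.

That leaves the sequence of the bond changes. Take the two bonds at H2 to begin with. H2-C2 and N6-H2 are about equally far along at the transition state. And where in the stretch does each of the three bonds reach its midpoint? C9-C1 is half changed at 56% of the stretch of the path in which the bonds change, H2-C2 is half changed at 68% of that stretch, and N6-H2 is half changed at 69% of that stretch.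

Does the path pass through an intermediate on its way? The path runs in one stage.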